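Question: for the step `CO[C:6](=[O:9])[CH-:3][N+:2]#[C:8]c1ccc(C#N)cc1>>CO[c:6]1[o:9][c:8](-c2ccc(C#N)cc2)[n:2][cH:3]1`, how high is the barrier at each of three levels of theory, and what does each change of level do to the barrier at this one saddle point?

Answer: C8-O9 is the bond that has to be made, and as drawn no bond breaks outright. O9 is the carbonyl oxygen of the ester group, and C8 is the carbon that carries the benzene ring with its cyano group. Between them runs the chain C8, N2, C3, C6. In the reactant N2 bears a formal positive charge and C3 a formal negative one. Joining O9 to C8 closes a five-membered ring, and the product carries no formal charges. The drawing of the ring also asks for other changes. C6-O9, double in the ester group, drops to a single bond. C3-C6 rises to a double bond, and N2-C8 drops from a triple to a double bond. The methoxy group remains on C6, and the aryl ring remains on C8.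

As drawn, from left to right, this step is a ring closure of a C-acyl nitrile ylide to an oxazole.

Two matters are open. How high is the barrier on the way to the ring? What does a change of level do to that number? The saddle point and the minima on both sides were optimised at B3LYP-D3(BJ)/def2-SVP, and each other level is a single point on those geometries.

The setting, unless another is named: electronic energy, B3LYP-D3(BJ)/def2-SVP, the gas phase, with a barrier measured from the reactant at its lowest located minimum.

Now the shifts, one level at a time, beginning with the level that carries the same functional in its name. With B3LYP-D3(BJ)/def2-SVP as the reference, B3LYP/6-31G(d)//B3LYP-D3(BJ)/def2-SVP moves the barrier, counted from the reactant at its lowest located minimum, by no more than 0.2 kcal/mol, in electronic energy in the gas phase: the two values count as about the same (this shift includes the effect of dropping the dispersion correction). Next comes the level with another functional and another basis set. With B3LYP-D3(BJ)/def2-SVP as the reference, M06-2X/6-311+G(d,p)//B3LYP-D3(BJ)/def2-SVP gives a barrier, counted from the reactant at its lowest located minimum, that is 1.5 kcal/mol higher, in electronic energy in the gas phase.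

The barriers themselves come next, with the geometry's own level opening the list. With the saddle point and the minima on both sides kept as optimised at B3LYP-D3(BJ)/def2-SVP, the barrier in electronic energy above the reactant at its lowest located minimum in the gas phase comes to 5.7 kcal/mol at B3LYP-D3(BJ)/def2-SVP, 5.9 kcal/mol at B3LYP/6-31G(d) and 7.2 kcal/mol at M06-2X/6-311+G(d,p).

The step as a whole is a separate question: how much energy separates the open chain from the closed ring? For this pair of structures the calculation arrives at a reaction energy that comes to -25.0 kcal/mol in electronic energy between the reactant and the product, each at its lowest located minimum at B3LYP-D3(BJ)/def2-SVP in the gas phase. The second level brings a reaction energy that comes to -25.5 kcal/mol in electronic energy between the reactant and the product, each at its lowest located minimum at B3LYP/6-31G(d)//B3LYP-D3(BJ)/def2-SVP in the gas phase. The third level brings a reaction energy that comes to -30.6 kcal/mol in electronic energy between the reactant and the product, each at its lowest located minimum at M06-2X/6-311+G(d,p)//B3LYP-D3(BJ)/def2-SVP in the gas phase.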